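We begin with what the forecaster could see: the drawn structures and the bonds that change, and none of the calculated numbers. On the board stands the reaction: `C[C:5]1=[N+:6]([O-:7])CCC1.C/[CH:4]=[CH:1]/C(F)(F)F>>C[C@:5]12CCC[N:6]1[O:7][C@H:1](C(F)(F)F)[C@H:4]2C`. As drawn, from left to right, this step is a 1,3-dipolar cycloaddition of a nitrone to an alkene. Partner A is `C[C:5]1=[N+:6]([O-:7])CCC1`, which bears C5, N6 and O7, and partner B is `C/[CH:4]=[CH:1]/C(F)(F)F`, which bears C1 and C4.

Let us read the drawing slowly. Partner A is a five-membered ring. C5 carries a methyl group and is double-bonded to N6. N6 bears the formal plus charge and O7 the formal minus charge. In partner B a double bond joins C4 to C1, with a methyl group on C4 and a trifluoromethyl group on C1. Across the arrow, C5-C4 forms and O7-C1 forms. C5-N6 drops to a single bond, and C4-C1 drops to a single bond.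

Now we follow the forecaster's reasoning. The forecaster reasoned that partner A would be the electron-rich side and that partner B would be the electron-poor one. It reasoned that donation from partner A into partner B would polarise the alkene and make C1 the more electrophilic carbon, but it was probably mistaken about C1: the electrophilic end is normally the one farther from the trifluoromethyl group, here C4. It expected O7 to engage C1. The forecaster reasoned that the methyl groups on C5 and C4 would hold C5-C4 back. It expected C5-C4 to be somewhat longer than O7-C1 at the transition state. It guessed a length for each of the two. It expected neither bond to be very far advanced. The forecaster judged that the transition state would be central. The forecaster reasoned that the substitution at C5 and at both alkene carbons would add to the climb. It guessed one figure for the climb above the complex of the two partners.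

Now we turn to the calculation, and we begin with the form of the path. The path runs in one stage. At the saddle point we look to the carbon-carbon contact. The optimised structure has C5-C4 at 2.16 Å at the transition state. The forecast of 2.25 Å for C5-C4 is 0.09 Å longer than the calculated value and counts as a hit. The carbon-oxygen contact comes next, and here we find O7-C1 at 2.02 Å. The forecast of 2.18 Å for O7-C1 is 0.16 Å longer than the calculated value. The finished ring carries C5-C4 at 1.58 Å at the product end of the path and O7-C1 at 1.42 Å.

We want a second yardstick beside the lengths. For what comes now, the bond orders are of Wiberg's kind, in the IAO basis and the charges are IAO charges, at B3LYP-D3(BJ)/def2-SVP. At the saddle point we find C5-C4 with a bond order of 0.43 at the transition state and O7-C1 with a bond order of 0.40. The two bonds drawn double in the partners stand as C5-N6 with a bond order of 1.26 and C4-C1 with a bond order of 1.42. C5-C4 stands at 45% of its change in bond order, and O7-C1 stands at 41% of its change in bond order. The two forming bonds have made 43% of their change in bond order on average, with a synchronicity of 0.95 at the transition state. As for where the saddle point lies along the path, the blind forecast that the transition state would be central holds: this is a central transition state.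

We look at the frontier orbitals of the two partners. The gap from the HOMO of partner A to the LUMO of partner B at B3LYP-D3(BJ)/def2-SVP, 5.0 eV, is smaller than the gap from the HOMO of partner B to the LUMO of partner A at B3LYP-D3(BJ)/def2-SVP, 7.6 eV. The charges at the saddle point give the matching account of the two molecules: partner A has given up 0.07 e of charge at the transition state, and partner B has taken up 0.07 e of charge at the transition state.

Now the energies. The level is ωB97X-D/def2-TZVP//B3LYP-D3(BJ)/def2-SVP in the gas phase, the energies are given in electronic energy and a barrier is counted from the complex of the two partners, unless something else is named. The whole step comes with a reaction energy that comes to -14.2 kcal/mol in electronic energy between the minima at the two ends of the path at ωB97X-D/def2-TZVP//B3LYP-D3(BJ)/def2-SVP in the gas phase. We can also split the climb to the saddle point into the cost of bending each partner and the attraction between the bent pair. The 20.9 kcal/mol of electronic energy to distort partner A, the 15.6 kcal/mol of electronic energy to distort partner B and the electronic interaction energy of -26.4 kcal/mol between them add up to the barrier of 10.1 kcal/mol in electronic energy above the separated molecules at B3LYP-D3(BJ)/def2-SVP in the gas phase. We close on the quantity we set out for, a barrier that comes to 26.9 kcal/mol in electronic energy above the complex of the two partners at ωB97X-D/def2-TZVP//B3LYP-D3(BJ)/def2-SVP in the gas phase. The blind forecast of 16.5 kcal/mol for the barrier in electronic energy above the complex of the two partners at ωB97X-D/def2-TZVP//B3LYP-D3(BJ)/def2-SVP in the gas phase lies 10.4 kcal/mol under the calculated value.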